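What barrier and what transition state does the step `C=C[C:1](C(=O)OC)=[N+:8]=[N-:4].C[C:6]#[C:2]CO>>C=C[C@:1]1(C(=O)OC)[N:8]=[N:4][C:6](C)=[C:2]1CO` have?

The forecaster could see the structures and the bonds that change, and it could see no number of the calculation. As drawn, from left to right, this step is a 1,3-dipolar cycloaddition of a diazo compound to an alkyne. Partner A is `C=C[C:1](=[N+:8]=[N-:4])C(=O)OC`, which bears C1, N4 and N8, and partner B is `C[C:6]#[C:2]CO`, which bears C2 and C6. C1 bears a vinyl group and the ester group; C6 bears a methyl group, and C2 bears the hydroxymethyl group. In the product C1-C2 and N4-C6 are new bonds that close a ring of five atoms, C1-N8 drops to a single bond, and C2-C6 drops from a triple to a double bond.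

The forecaster thought of the diazo unit as the three-atom partner and of the alkyne as the two-atom partner. It reasoned that the ester and vinyl groups on C1 would pull electron density out of the dipole. The forecaster judged the alkyne a modestly electron-rich partner. It expected the pi system of the alkyne to be drawn toward the electron-poor end of the dipole. The forecaster reasoned that the ester group would ease the climb by making the dipole more electrophilic. It judged that the alkyne was not an activated one. It expected a cost for losing the linearity of the alkyne and the conjugation of the vinyl and ester groups with C1. The forecaster reasoned that C1 was the softer, larger-lobed end of the diazo unit, so it expected C1-C2 to be the shorter forming bond and N4-C6 the longer one. The forecaster concluded that the transition state would be early, closer to the separated reactants than to the ring.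

Now the calculation. Along the path the bonds change in one stage, and the saddle point carries a single imaginary frequency of 423i cm-1. At the transition state the reacting atoms form a ring of five atoms. It is s-trans: the non-reacting carbonyl group on C1 has its oxygen on the side of its bond to C1 away from the double bond C1-N8.

Next come the energies. The setting, unless another is named: electronic energy, ωB97M-V/def2-TZVP//B3LYP-D3(BJ)/def2-SVP, the gas phase, with a barrier measured from the separated molecules. Over the whole step the calculation gives a reaction energy of -45.3 kcal/mol between the separate, relaxed molecules of the two sides, in electronic energy at ωB97M-V/def2-TZVP//B3LYP-D3(BJ)/def2-SVP in the gas phase. Between the frontier orbitals of the partners, the gap from the HOMO of partner B to the LUMO of partner A at B3LYP-D3(BJ)/def2-SVP, 4.9 eV, is smaller than the gap from the HOMO of partner A to the LUMO of partner B at B3LYP-D3(BJ)/def2-SVP, 6.8 eV. Split into distortion and interaction, the 22.4 kcal/mol of electronic energy to distort partner A, the 12.2 kcal/mol of electronic energy to distort partner B and the electronic interaction energy of -19.0 kcal/mol between them add up to the barrier of 15.6 kcal/mol in electronic energy above the separated molecules at B3LYP-D3(BJ)/def2-SVP in the gas phase. The barrier in electronic energy above the separated molecules in the gas phase, always with the saddle point and the minima on both sides as optimised at B3LYP-D3(BJ)/def2-SVP, comes to 15.6 kcal/mol at B3LYP-D3(BJ)/def2-SVP, 23.2 kcal/mol at B3LYP/6-31G(d), 19.6 kcal/mol at ωB97X-D/def2-SVP, 23.2 kcal/mol at ωB97X-D/def2-TZVP and 20.3 kcal/mol at ωB97M-V/def2-TZVP. The blind forecast of 20.0 kcal/mol for the barrier in electronic energy above the separated molecules at ωB97M-V/def2-TZVP//B3LYP-D3(BJ)/def2-SVP in the gas phase lies 0.3 kcal/mol under the calculated value and counts as a hit.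

The geometry of the saddle point is the next question. The optimised structure has C1-C2 at 2.30 Å at the transition state, with C1-C2 at 1.52 Å at the product end of the path. The blind forecast of 2.25 Å for C1-C2 at the transition state is 0.05 Å shorter than the calculated value and counts as a hit. On the nitrogen side the computed path has N4-C6 at 2.13 Å, with N4-C6 at 1.44 Å at the product end of the path. The blind forecast of 2.50 Å for N4-C6 at the transition state is 0.37 Å longer than the calculated value. The forecast that C1-C2 would be the shorter forming bond does not hold: N4-C6 is the shorter one.

By bond order is meant the Wiberg bond order in the IAO basis, by charge the IAO charge, at B3LYP-D3(BJ)/def2-SVP. How far have the bonds come at the saddle point? The new bonds stand at a C1-C2 bond order of 0.27 at the transition state and an N4-C6 bond order of 0.33. Inside the partners themselves the structure shows a C1-N8 bond order of 1.19, a C2-C6 bond order of 2.42 and an N8-N4 bond order of 2.27. C1-C2 has covered 28% of the way to its product bond order, and N4-C6 has covered 31% of the way to its product bond order. N4-C6 and C1-C2 are about equally far along at the transition state, with a synchronicity of 0.95 at the transition state. The two forming bonds have made 29% of their change in bond order on average at the transition state. The blind forecast that the transition state would be early holds: the saddle point is early.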